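Two bridged lactones, same skeleton, one group swapped. Methylthio member: `CS[C:9]1=[CH:2][C@:4]2(C)[CH:1]=[CH:5][C@H:10]1[C:8](=O)[O:11]2`. Trifluoromethyl member: `C[C@@:4]12[CH:1]=[CH:5][C@@H:10]([C:8](=O)[O:11]1)[C:9](C(F)(F)F)=[CH:2]2`. In both, C4 carries a methyl group and O11 of the ring ester, and C10 carries a hydrogen and the carbonyl carbon C8. The varied group sits on C9, the alkene carbon double-bonded to C2 and joined to C10. So the change is next to a reacting atom, on the neighbour of C10, one end of a breaking bond.

The step as drawn, for the methylthio member: `CS[C:9]1=[CH:2][C@:4]2(C)[CH:1]=[CH:5][C@H:10]1[C:8](=O)[O:11]2>>CS[c:9]1[cH:10][cH:5][cH:1][c:4](C)[cH:2]1.O=[C:8]=[O:11]`. C10-C8 and C4-O11 break, the bridge leaves as carbon dioxide, and the carbocycle ends up a benzene ring with the methyl group on C4 and the varied group on C9.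

The forecaster reasoned that C4-O11 would be the weaker bond and stretch first. The forecaster pictured positive charge building up along the ring carbons, with a large share on C9. The forecaster thought that a sulfur lone pair on C9 would donate strongly into that cation and stabilise the transition state. The forecaster argued that a trifluoromethyl group on the same carbon would pull density out of the ring and destabilise the charge there. The forecaster expected the methylthio compound to have the lower barrier, and it guessed a figure for the gap as well.

Energies are given in electronic energy at ωB97M-V/def2-TZVP//B3LYP-D3(BJ)/def2-SVP in the gas phase, unless something else is named, and a barrier is counted from the minimum at the reactant end of the path. The blind forecast that the methylthio member would have the lower barrier holds: the barrier in electronic energy above the minimum at the reactant end of the path at ωB97M-V/def2-TZVP//B3LYP-D3(BJ)/def2-SVP in the gas phase for the trifluoromethyl member, 18.1 kcal/mol, is higher than that for the methylthio member, 14.8 kcal/mol. As for the size of the gap, the blind forecast of 3.0 kcal/mol for the gap by which the methylthio member would lie below the other, both barriers taken in electronic energy above the minimum at the reactant end of the path at ωB97M-V/def2-TZVP//B3LYP-D3(BJ)/def2-SVP in the gas phase, came out 0.3 kcal/mol too small, which counts as a hit. Side by side, the barrier in electronic energy above the minimum at the reactant end of the path at ωB97M-V/def2-TZVP//B3LYP-D3(BJ)/def2-SVP in the gas phase of the methylthio member lies 3.3 kcal/mol below that of the trifluoromethyl member.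

What does each transition state look like? The charges are IAO charges and the bond orders are of Wiberg's kind, in the IAO basis, at B3LYP-D3(BJ)/def2-SVP. The varied group stands beside C10. The bond to ask about next is C10-C8. C10-C8 at the transition state of the methylthio member, 1.67 Å, is shorter than that bond at the transition state of the trifluoromethyl member, 1.74 Å. The other breaking bond is C4-O11, and the two saddle points show C10-C8 at 1.67 Å and C4-O11 at 1.94 Å at the transition state of the methylthio member and C10-C8 at 1.74 Å and C4-O11 at 1.94 Å at the transition state of the trifluoromethyl member. Now C4-O11 and the charges on the reacting atoms: the two members are about the same in the C4-O11 distance, the charge on C10, the charge on C4, the charge on O11 and the charge on C8, all at the transition state.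

How evenly do the two bonds change inside one member? At the transition state of the methylthio member, C4-O11 is further along than C10-C8, and C4-O11 is further along than C10-C8 at the transition state of the trifluoromethyl member. Where on the path does the saddle point sit? The transition state is early in both members. And where does the step end? At the product end of the path, the reaction energy in electronic energy between the minima at the two ends of the path at ωB97M-V/def2-TZVP//B3LYP-D3(BJ)/def2-SVP in the gas phase for the trifluoromethyl member, -45.7 kcal/mol, and that for the methylthio member, -45.2 kcal/mol, are about the same.

Which distance at the transition state goes with the barrier in this pair?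

In this pair the lower barrier in electronic energy above the minimum at the reactant end of the path at ωB97M-V/def2-TZVP//B3LYP-D3(BJ)/def2-SVP in the gas phase goes with the shorter C10-C8 distance at the transition state.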